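A ketone carbonyl on a one-carbon bridge, with a bridgehead carbon on each side of it, is what the eye meets in `c1ccc([C:4]2=[CH:8][C@@H:7]3CC[C@H:6]2[C:2]3=[O:1])cc1>>[O+:1]#[C-:2].c1ccc([C:4]2=[CH:6]CC[CH:7]=[CH:8]2)cc1`. The step drawn here, read from left to right, is a cheletropic loss of carbon monoxide from a cyclic ketone to a diene. The reactant is a bridged bicyclic ketone: C2 carries O1 and is bonded to the bridgeheads C6 and C7. Each bridgehead bears one hydrogen and a methylene group, and these two methylene groups are bonded to each other as a two-carbon bridge. The remaining bridge is the carbon-carbon double bond between C4 and C8. C4 carries the phenyl group and is bonded to C6, while C8 carries one hydrogen and is bonded to C7. The phenyl group therefore stands next to one bridgehead and a plain alkene hydrogen next to the other. In the step, C7-C2 and C6-C2 break, and C2 departs with O1 as carbon monoxide, where C2-O1 is drawn as a triple bond. C4-C6 rises to a double bond, C7-C8 rises to a double bond and C8-C4 drops to a single bond. The new product is a six-membered ring with a diene running from C6 through C4 and C8 to C7, and the phenyl group sits on the inner diene carbon C4. In this class one molecule passes through the saddle point; its barriers here are measured from the reactant at its lowest located minimum, at B3LYP-D3(BJ)/def2-SVP, on that level's own geometries and harmonic frequencies, the gas ideal at 1 atm, 298.15 K. To the electronic barrier are added the changes in zero-point energy and thermal enthalpy and the entropy term, which is minus the temperature times the change in entropy. In free energy the barrier of this step reads 31.6 kcal/mol, in electronic energy 34.9 kcal/mol: they differ by the correction, -3.3 kcal/mol. A lone molecule gives up neither its translation nor much of its rotation on the way up, so the entropy term stays small: -1.2 kcal/mol. Over 386 counted steps of the class: a median correction of -3.0 kcal/mol, -3.6 kcal/mol to -2.4 kcal/mol for four in five; this step's correction lies inside that range. For a further step of the class: its electronic barrier less 3.0 kcal/mol, margin 0.6 kcal/mol: enough in at least four of five counted steps. The rule's answer for this step is 31.9 kcal/mol, the calculated barrier 31.6 kcal/mol; they part by 0.3 kcal/mol: inside the margin.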